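I start from the drawing: `FC(F)(F)O[C@H:11]1[CH2:10][C@H:9]2[CH:3]=[CH:2][C@@H:4]1[CH:5]=[CH:8]2>>FC(F)(F)O[CH:11]=[CH2:10].[cH:9]1[cH:3][cH:2][cH:4][cH:5][cH:8]1`. The forecaster thought of the arene first: the six-membered ring on the right should come out of the cage while the two saturated bridge carbons C10 and C11 should leave as an alkene.

The connections are easy to read. C9 and C4 are the bridgeheads of the cage. C9 is joined to C3, C8 and C10, and C4 is joined to C2, C5 and C11. C3-C2 and C5-C8 are drawn as double bonds in the cage. C11 carries the trifluoromethoxy group through its oxygen, and C10 is a plain methylene. Two bonds break, C9-C10 and C4-C11, and C11-C10 rises to a double bond, so the alkene leaves with the trifluoromethoxy group on it.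

As drawn, from left to right, this step is a retro-Diels-Alder loss of an alkene from a bicyclooctadiene to an arene.

The forecaster reasoned that the step should be strongly downhill with an arene as the product. It concluded that the transition state should be early, with neither breaking bond stretched very far.

The two breaking bonds were not expected to behave alike. The trifluoromethyl group should drain density from the oxygen, but the forecaster reasoned that the oxygen lone pair could still help C11 as its bond to C4 breaks. The forecaster expected C4-C11 to be the longer bond at the transition state and broken to a greater extent, with C9-C10 staying shorter.

For the height of the climb, the forecaster started from the unsubstituted parent cage. The oxygen substituent should lower that barrier a little. The forecaster also expected the partly broken transition state to gain some entropy over the rigid cage, and that gain should lower the free energy barrier further.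

Now to the computed structures, one question at a time. The optimised transition state has a single imaginary frequency of 588i cm-1. The path has a single stage.

Take the methylene side of the cage. The bond there runs from C9-C10 measuring 1.57 Å at the reactant end of the path to C9-C10 measuring 2.05 Å at the transition state. The forecast of 2.10 Å for C9-C10 is 0.05 Å longer than the calculated value and counts as a hit.

The oxygen side runs from C4-C11 measuring 1.56 Å at the reactant end of the path to C4-C11 measuring 2.12 Å at the transition state. The forecast of 2.35 Å for C4-C11 is 0.23 Å longer than the calculated value. C9-C10 at the transition state, 2.05 Å, is shorter than C4-C11, 2.12 Å.

How far has each bond come at that point? The bond orders are of Wiberg's kind, in the IAO basis and the charges are IAO charges, at B3LYP-D3(BJ)/def2-SVP. The methylene side carries a bond order of 0.51 for C9-C10 at the transition state, and the oxygen side carries a bond order of 0.46 for C4-C11. C9-C10 stands at 47% of its change in bond order, and C4-C11 stands at 52% of its change in bond order. On average the two breaking bonds stand at 49% of their change in bond order. The blind forecast that the transition state would be early does not hold: the transition state is central. C4-C11 and C9-C10 are about equally far along at the transition state.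

The motion across the top of the pass can be read the same way. C9-C10 makes up 54% of the stretching of the two breaking bonds in the imaginary mode, and C4-C11 makes up 46% of the stretching of the two breaking bonds in the imaginary mode.

Next come the bonds that stay in place and only change character. The departing two-carbon unit has a bond order of 1.37 for C11-C10 at the transition state. The two bonds drawn double in the cage carry a bond order of 1.68 for C3-C2 and a bond order of 1.69 for C5-C8. At one bridgehead the ring bonds show a bond order of 1.20 for C9-C3 and a bond order of 1.18 for C9-C8. At the other bridgehead they show a bond order of 1.20 for C2-C4 and a bond order of 1.20 for C4-C5.

That leaves the height of the climb, the number a chemist planning around this step wants to see. For the energies, barriers are counted from the reactant at its lowest located minimum; unless something else is named they are given in free energy (harmonic, 1 M), in the gas phase, at ωB97M-V/def2-TZVP//B3LYP-D3(BJ)/def2-SVP. The calculation gives the step a barrier in free energy (harmonic, 1 M) above the reactant at its lowest located minimum at ωB97M-V/def2-TZVP//B3LYP-D3(BJ)/def2-SVP in the gas phase that comes to 37.7 kcal/mol. The blind forecast of 36.0 kcal/mol for the barrier in free energy (harmonic, 1 M) above the reactant at its lowest located minimum at ωB97M-V/def2-TZVP//B3LYP-D3(BJ)/def2-SVP in the gas phase lies 1.7 kcal/mol under the calculated value and counts as a hit.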